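The isopropyl member: `[cH:5]1[cH:3][cH:8][n:9][n:7][cH:4]1.CC(C)/[CH:11]=[CH:2]/C>>CC(C)[C@H:11]1[C@H:4]2[CH:5]=[CH:3][C@H:8]([N:9]=[N:7]2)[C@@H:2]1C`

The formyl member: `[cH:5]1[cH:3][cH:8][n:9][n:7][cH:4]1.C/[CH:2]=[CH:11]/C=O>>C[C@H:2]1[C@@H:8]2[CH:3]=[CH:5][C@@H:4]([N:7]=[N:9]2)[C@@H:11]1C=O`

The pair shown is made of two reactions of a single class: each time, from left to right as drawn, a Diels-Alder reaction of an azine with an alkene or allene.

The single change between the two structures is the group on C11: an isopropyl group in the isopropyl member, a formyl group in the formyl member. Each left-hand side holds two molecules: a six-membered azine ring, in which N7 and N9 are neighbours, and an open-chain alkene with its double bond between C2 and C11 and a methyl group on C2. Each right-hand side holds one bicyclic molecule. The atom labels map in the same way in both members. Two bonds form, C8-C2 and C4-C11, and these bonds are absent from the left-hand side. No pair of atoms bonded on the left-hand side is parted on the right-hand side. C2-C11 drops to a single bond, as do C8-N9, N7-C4, C3-C8 and C5-C4. N9-N7 rises to a double bond, and C5-C3 rises to a double bond. C4 and C8 are the bridgeheads of the right-hand molecule, joined by three bridges of two atoms each: N7-N9, C5-C3 and C11-C2. The changed group sits on C11 on both sides, directly on an atom whose bonds change: an alkene carbon on the left, a bridge carbon bonded to C4 and C2 on the right.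

The level B3LYP-D3(BJ)/def2-SVP and the gas phase are common to the four reaction energies; neither kind of energy has structures of its own: structures and harmonic frequencies are those of B3LYP-D3(BJ)/def2-SVP; two reaction energies within 1.0 kcal/mol of each other are too close to call; otherwise the more negative one is named as the lower; one definition serves both members: right-hand side less left-hand side, taken between the separate, relaxed molecules of the two sides; the conditions behind a free energy are an ideal gas at 1 atm for each molecule, and 298.15 K; both reactions join two molecules into one; the entropy lost with the free motion of two molecules enters only the free energy, with a plus sign.

The isopropyl member's reaction energy in electronic energy amounts to -7.6 kcal/mol, the formyl member's to -3.6 kcal/mol; the difference comes to 4.0 kcal/mol, and the lower value belongs to the isopropyl member.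

The reaction energies in free energy are 10.8 kcal/mol (the isopropyl member) and 13.4 kcal/mol (the formyl member); the two differ by 2.6 kcal/mol, with the isopropyl member the lower.

The formyl member's reaction energy less the isopropyl member's equals the energy of an exchange on paper, in which the formyl member's reaction runs forwards and the isopropyl member's backwards.

The shifts from electronic energy to free energy are +18.4 kcal/mol (the isopropyl member) and +17.0 kcal/mol (the formyl member); the difference reads +4.0 kcal/mol in electronic energy and +2.6 kcal/mol in free energy and so changes by 1.4 kcal/mol.

For this class the count runs over 319 pairs, which draw on 277 reactions: signs aside, the median is 18.9 kcal/mol for a reaction energy's shift and 0.6 kcal/mol for a difference's change, and 1.1 kcal/mol bounds the change in eight pairs out of ten; a lower member can be named in electronic energy in 233 pairs: in free energy the same member is lower in 213, the other in none, and the call is too close in 20; this pair is one of the pairs counted for the class.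

If a pair is a new one of this class, the difference in electronic energy serves as the estimate in free energy, to within 1.1 kcal/mol eight times out of ten; the ranking is kept in 213 of 233 ranked pairs; single reaction energies are shifted at least twice as much, 18.9 kcal/mol against 0.6 kcal/mol in the median; what is measured is the change of the kind of energy, not the error of the harmonic treatment.

Carried over unchanged, this pair's difference would be off by 1.4 kcal/mol, outside the 1.1 kcal/mol allowed; the isopropyl member stays the lower member, in electronic energy and in free energy.

How often such an estimate holds was counted on some computed cases of the class; for further cases it may hold less often.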